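In `CC(=O)[N-:1][N+:8](C)=[CH2:7].CC[C:6]#[CH:3]>>CC[C:6]1=[CH:3][N:1](C(C)=O)[N:8](C)[CH2:7]1`, an acetyl group sits on N1, a methyl group on N8 and an ethyl group on C6, while C7 and C3 carry hydrogen alone. The step drawn here, read from left to right, is a 1,3-dipolar cycloaddition of an azomethine imine to an alkyne. The azomethine imine `CC(=O)[N-:1][N+:8](C)=[CH2:7]` offers a chain of three atoms, N1, N8 and C7. N1 carries a formal negative charge and has two neighbours, the carbonyl carbon of the acetyl group and N8. N8 carries a formal positive charge and has three neighbours: N1 through a single bond, the methyl carbon, and C7 through a double bond. C7 is a methylene end with two hydrogens. The alkyne `CC[C:6]#[CH:3]` has no formal charge. C3 is its terminal carbon with one hydrogen, C6 is its internal carbon with the ethyl group, and a triple bond joins the two. The ends of the chain are N1 and C7, and the ends of the triple bond are C3 and C6. Two bonds form between these ends. C7-C6 is the new bond from the methylene end to the ethyl-bearing carbon, and N1-C3 is the new bond from the acetyl-bearing nitrogen to the terminal carbon. C7-N8 drops to a single bond. C6-C3 drops from a triple bond to a double bond. The bond between the two nitrogens stays single as drawn. The product `CC[C:6]1=[CH:3][N:1](C(C)=O)[N:8](C)[CH2:7]1` holds a new five-membered ring of two adjacent nitrogens and three carbons, and it carries no formal charge. In that ring, the alkene carbons bear the ethyl group and one hydrogen, the methylene carbon bears two hydrogens, and the nitrogens bear the acetyl and methyl groups. B3LYP-D3(BJ)/def2-SVP for energies, geometries and harmonic frequencies alike, ideal gases at 298.15 K and 1 atm each; in this class two molecules meet at the saddle point, and barriers count from the separated molecules. A Gibbs free energy of activation adds to the electronic barrier the changes in zero-point energy, thermal enthalpy and, times minus the temperature, entropy. In electronic energy 9.1 kcal/mol, in free energy 22.5 kcal/mol: this reaction's correction comes to +13.4 kcal/mol. Two molecules become one unit at the saddle point, so free motion turns into vibration: the entropy term alone comes to +12.8 kcal/mol. 54 reactions counted for the class: a median correction of +13.2 kcal/mol, four in five between +11.7 kcal/mol and +15.0 kcal/mol; here it lies inside that range. What to try on a further reaction of the class: add 13.2 kcal/mol, allow a margin of 1.8 kcal/mol; at least four cases in five stayed inside that. This reaction's own sum, 22.3 kcal/mol, misses the computed 22.5 kcal/mol by 0.2 kcal/mol: inside the margin.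

How often such an estimate holds was counted on some computed cases of the class; for further cases it may hold less often.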